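Which bonds change in `COC(=O)[c:2]1c(=O)o[cH:3][cH:4][cH:1]1.c1cc([CH:8]=[CH2:7])cs1>>COC(=O)[C@:2]12C(=O)O[C@H:3]([CH:4]=[CH:1]1)[C@@H:8](c1ccsc1)[CH2:7]2`, and what does each reacting atom carry?

As drawn, from left to right, this step is a Diels-Alder reaction of a 2-pyrone with an alkene.

On the pyrone, C2 carries a methyl ester group and is bonded to the ring carbonyl carbon, which is in turn bonded to the ring oxygen. C3 stands on the other side of that oxygen and carries one hydrogen. C1 and C4 complete the six-membered ring, each with one hydrogen: C1 is bonded to C2, and C4 is bonded to C3. The four carbons C2, C1, C4 and C3 form an unbroken chain, drawn with alternating bonds, in which C2-C1 and C4-C3 are the double bonds and C1-C4 is the single bond. On the alkene, C8 carries one hydrogen and a thiophene ring, attached through the ring carbon next but one to sulfur. C7 is the methylene end, with two hydrogens.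

Two bonds form. C2-C7 joins the carbon with the ester group to the methylene end, and C3-C8 joins the carbon beside the ring oxygen to the carbon with the thiophene ring. C2-C1 drops to a single bond, as does C4-C3, and C1-C4 rises to a double bond. C7-C8 drops to a single bond.

The product is a bicyclic lactone. Its new six-membered carbocycle runs through C2, C7, C8, C3, C4 and C1, and the carbonyl carbon and ring oxygen now link C2 and C3 as a bridge. C2 carries the ester group and no hydrogen, and C3 keeps its hydrogen and its oxygen.

In this class two molecules meet at the saddle point; level, geometries and harmonic frequencies: B3LYP-D3(BJ)/def2-SVP, gas phase; both barriers count from the separated molecules.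

Added here is the change in zero-point energy, the energy that a molecule's vibrations keep even at absolute zero.

The barrier goes from 14.8 kcal/mol in electronic energy to 16.2 kcal/mol with zero-point energy: by +1.4 kcal/mol.

34 reactions counted for the class: a median correction of +1.5 kcal/mol, four in five between +1.3 kcal/mol and +1.7 kcal/mol.

Adding 1.5 kcal/mol to the electronic barrier of each of these reactions gave the one with zero-point energy to within 0.2 kcal/mol in at least four cases in five: the margin to keep.

For this reaction the sum is 16.3 kcal/mol, the computed barrier 16.2 kcal/mol: a gap of 0.1 kcal/mol, inside the margin.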